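Student: How do I read this step from its structures, and how far does its barrier depend on the calculation?

Tutor: Start with the groups in `C[C:9](=O)[NH:2]O[C:6](C)=[CH2:4]>>C[C:9](=O)[CH2:4][C@:6]1(C)O[NH:2]1`: C9 is the carbonyl carbon of an acetyl group and is bonded to N2, and N2 bears one hydrogen and an oxygen atom. That oxygen atom is bonded to C6, which bears a methyl group and a double bond to the terminal methylene carbon C4. A carbon-carbon bond forms, a carbon-nitrogen bond forms, a carbon-nitrogen bond breaks and a carbon-carbon double bond becomes a single bond: this pattern the step shares with the other members of its class, steps that start from one molecule, all from two public data sets, all recomputed alike. The sorting looks at the changing bonds and at which of them share an atom, at nothing beyond in the molecule; the members hold up to 10 non-hydrogen atoms.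

The reactant is a hydroxylamine with the acetyl group on its nitrogen and an isopropenyl group on its oxygen. N2-C9 breaks and C9-C4 forms, so the acetyl group is now bonded to C4. N2-C6 forms, and C6-C4 drops to a single bond. At the saddle point C9, N2, C6 and C4 form a ring of four atoms. What is new in the product is a three-membered ring of C6, N2 and the oxygen atom: C6 now bears the methyl group and a methylene link to the acetyl group, and N2 bears one hydrogen.

Both barriers are electronic energies in the gas phase, counted from the minimum at the reactant end of the path, on geometries from B3LYP-D3(BJ)/def2-SVP. This step's barrier reads 71.0 kcal/mol at M06-2X/def2-TZVP and 68.9 kcal/mol at ωB97M-V/def2-TZVP, a move by -2.1 kcal/mol. Over 182 steps of the class, computed alike, that change has a median of -1.1 kcal/mol; its middle eight tenths run from -2.2 kcal/mol to -0.2 kcal/mol: this step lies inside that span. What carries over to a next step computed alike is the barrier at M06-2X/def2-TZVP plus the class's median, with an allowance of 1.1 kcal/mol, as an estimate of the barrier at ωB97M-V/def2-TZVP: in the class itself that held for eight of ten or more of the steps. This step's own barriers, 71.0 kcal/mol at M06-2X/def2-TZVP and 68.9 kcal/mol at ωB97M-V/def2-TZVP, differ by 2.1 kcal/mol; the class's median added gives a sum of 69.9 kcal/mol, 1.0 kcal/mol away: within the allowance. This step is one of the 182 steps counted.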